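In `CC[N+:4](=[CH2:3])[C-:2](C#N)[C:8](C(C)(C)C)=[O:7]>>CC[N:4]1[CH2:3][O:7][C:8](C(C)(C)C)=[C:2]1C#N`, C3-O7 is the new bond to be made, and N4-C3 and C8-O7 each drop to a single bond. The step drawn here, read from left to right, is a ring closure of an acyl azomethine ylide to a 4-oxazoline. In the reactant `[CH2:3]=[N+:4](CC)[C-:2](C#N)[C:8](=[O:7])C(C)(C)C`, N4 bears a formal positive charge and three carbon substituents: an ethyl group, the methylene carbon C3 through a double bond, and C2. C2 bears the formal negative charge, and its other two neighbours are the carbon of a cyano group and the acyl carbon C8. C8 carries a tert-butyl group and the oxygen O7 through a double bond. The atoms C3, N4, C2, C8 and O7 form an open chain, with the methylene carbon at one end and the oxygen at the other. C3-O7 joins these two ends and closes a five-membered ring. C2-C8 rises to a double bond in that ring, with the cyano group on C2 and the tert-butyl group on C8. The product `CC[N:4]1[CH2:3][O:7][C:8](C(C)(C)C)=[C:2]1C#N` is uncharged, and C3 is a ring methylene between N4 and O7. On geometries from B3LYP-D3(BJ)/def2-SVP throughout: electronic energies in the gas phase, with barriers from the reactant at its lowest located minimum. This step's barrier reads 7.6 kcal/mol at B3LYP-D3(BJ)/def2-SVP and 5.8 kcal/mol at ωB97M-V/def2-TZVP, a move by -1.8 kcal/mol. For that change the class's median is -2.0 kcal/mol over 55 steps computed alike; eight of ten lie between -2.6 kcal/mol and -0.7 kcal/mol; this step lies inside that span. For a next step computed alike, put the ωB97M-V/def2-TZVP barrier at the B3LYP-D3(BJ)/def2-SVP barrier plus the class's median, allowance 1.3 kcal/mol: no fewer than eight of ten counted steps lay within the allowance. With no median added, this step's two barriers, 7.6 kcal/mol and 5.8 kcal/mol, are 1.8 kcal/mol apart; the sum with the median, 5.6 kcal/mol, is 0.2 kcal/mol off, within the allowance. This step belongs to the 55 steps counted.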